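We begin where the forecaster began, at the board with nothing but the drawing: `[cH:5]1[cH:11]cc([C@H]2SCC(N2/N=C2/c3cc(Cl)ccc3NC2=O)=O)[c:8]([O:2][C:4](C)([CH:9]=[CH2:10])C)[cH:6]1>>O=C1N([C@@H](C2[C:8]([C@H:6]([CH2:10][CH:9]=[C:4](C)C)[CH:5]=[CH:11]C=2)=[O:2])SC1)/N=C1/c2c(NC1=O)ccc(Cl)c2`. The drawing shows a Claisen rearrangement of an allyl aryl ether. The forecaster thought of a single concerted shift. It reasoned that giving up the benzene ring on reaching the dienone would make the climb costly. It expected relief from the tertiary carbon C4 on oxygen. The forecaster argued that the two methyl groups there would weaken C4-O2. It expected the same methyl groups to stabilise the partial positive charge and allyl character that should build at C4. The forecaster judged that the ring substituent next to the ether might lower the climb slightly further. The forecaster concluded that the barrier should stand below that of the parent ether.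

For the geometry, the forecaster pictured an aryloxy fragment weakly paired with an allyl fragment at the saddle point. It reasoned that the stabilised tertiary carbon would let C4-O2 stretch further than in the parent ether. The forecaster expected C10-C6 to remain long as well. It reasoned that bond breaking would outrun bond making, and it mistakenly expected the uphill climb toward the dienone to keep that bond stretched, whereas by Hammond's postulate an uphill step favours a later saddle with a shorter forming bond.

Now we turn to the calculation. Energies and coordinates stem from OrbMol v2, a neural network potential. One convention for the board: barriers count from the minimum at the start of the path, in gas-phase electronic energy, unless noted.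

How high is the climb? The calculation shows a 35.9 kcal/mol barrier. The blind guess of 31.0 kcal/mol for the barrier proved 4.9 kcal/mol too low. Beside it on the board goes a reaction energy of 9.0 kcal/mol, between the minima at either end. The barrier belongs to a single starting conformer.

Now we look at the bonds of the saddle point, and we need a word on what we mean by their orders. Wiberg bond orders are those of GFN2-xTB. The two drawn changes come with a C10-C6 bond order of 0.33 at the transition state and a C4-O2 bond order of 0.25. At C8 we read an O2-C8 bond order of 1.46 and a C8-C6 bond order of 1.18. The chain of C4, C9 and C10 shows a C9-C4 bond order of 1.41 and a C10-C9 bond order of 1.48. The ring bonds beyond C6 show a C6-C5 bond order of 1.28 and a C5-C11 bond order of 1.56.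

That leaves the distances on the board. For the carbon-oxygen bond we write a C4-O2 distance of 1.45 Å in the path's first minimum and a C4-O2 distance of 2.15 Å at the transition state. The guess of 2.35 Å for C4-O2 proved 0.20 Å too long. On C10-C6 the optimised structures have C10-C6 at 1.56 Å at the path's end and a C10-C6 distance of 2.17 Å at the saddle. The guess of 2.45 Å for C10-C6 came out 0.28 Å too long. The potential was trained to match ωB97M-V with def2-TZVPD. The energy of the saddle point was lowered by three tenths of a kcal/mol, a correction fitted to DFT on like steps.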